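Question: for the step `CC(=O)[c:7]1nc[cH:8][n:3][n:6]1.c1ccc(C[C:2]#[CH:4])nc1>>CC(=O)[c:7]1nc[cH:8][c:2](Cc2ccccn2)[cH:4]1.[N:3]#[N:6]`, what barrier does one saddle point carry at each of several levels of theory, and how far does each value lie from that of the level at which the geometry was found?

Answer: C7-C4 and C8-C2 have to be made, and C7-N6 and N3-C8 have to be broken. C7 carries the acetyl group and stands in the six-membered ring of the first reactant, across that ring from C8. N3 and N6 are bonded to each other and link C8 to C7. C2 and C4 are the two alkyne carbons of the second reactant: C2 bears the pyridylmethyl group and C4 bears a hydrogen. The new six-membered ring of the product keeps C7 and C8, with the ring nitrogen and the ring carbon between them, and takes in C4 and C2, while N3 and N6 leave as dinitrogen.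

The saddle point and the minima on both sides were optimised at B3LYP-D3(BJ)/def2-SVP. The step drawn here, read from left to right, is a Diels-Alder reaction of a triazine or pyridazine with an alkyne in which dinitrogen leaves in the same kinetic step. From the saddle point the path followed at this level leads down to the aromatic ring and dinitrogen and passes the bicyclic adduct's geometry without stopping at a minimum.

How high is the barrier at the level of the geometry? What do single points on these structures give?

Unless something else is named, an energy here is an electronic energy at B3LYP-D3(BJ)/def2-SVP in the gas phase and a barrier is counted from the separated molecules. The reference value for this answer is a 15.8 kcal/mol barrier above the separated molecules, in electronic energy at B3LYP-D3(BJ)/def2-SVP in the gas phase. Five single points stand beside it. The first gives a 25.7 kcal/mol barrier above the separated molecules, in electronic energy at B3LYP/6-31G(d)//B3LYP-D3(BJ)/def2-SVP in the gas phase. The second gives a 17.2 kcal/mol barrier above the separated molecules, in electronic energy at M06-2X/6-31G(d)//B3LYP-D3(BJ)/def2-SVP in the gas phase. The third yields a 20.8 kcal/mol barrier above the separated molecules, in electronic energy at M06-2X/def2-TZVP//B3LYP-D3(BJ)/def2-SVP in the gas phase. The fourth yields a 15.7 kcal/mol barrier above the separated molecules, in electronic energy at PBE0-D3(BJ)/def2-TZVP//B3LYP-D3(BJ)/def2-SVP in the gas phase. The fifth comes out at a 20.7 kcal/mol barrier above the separated molecules, in electronic energy at ωB97X-D/6-311+G(d,p)//B3LYP-D3(BJ)/def2-SVP in the gas phase.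

Now the reaction energies, in the same order of levels. The reference value is a -105.9 kcal/mol reaction energy between the separate, relaxed molecules of the two sides, in electronic energy at B3LYP-D3(BJ)/def2-SVP in the gas phase. The first two single points give a -102.3 kcal/mol reaction energy between the separate, relaxed molecules of the two sides, in electronic energy at B3LYP/6-31G(d)//B3LYP-D3(BJ)/def2-SVP in the gas phase and a -106.7 kcal/mol reaction energy between the separate, relaxed molecules of the two sides, in electronic energy at M06-2X/6-31G(d)//B3LYP-D3(BJ)/def2-SVP in the gas phase. The next two give a -105.2 kcal/mol reaction energy between the separate, relaxed molecules of the two sides, in electronic energy at M06-2X/def2-TZVP//B3LYP-D3(BJ)/def2-SVP in the gas phase and a -105.4 kcal/mol reaction energy between the separate, relaxed molecules of the two sides, in electronic energy at PBE0-D3(BJ)/def2-TZVP//B3LYP-D3(BJ)/def2-SVP in the gas phase. The fifth gives a -106.6 kcal/mol reaction energy between the separate, relaxed molecules of the two sides, in electronic energy at ωB97X-D/6-311+G(d,p)//B3LYP-D3(BJ)/def2-SVP in the gas phase.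

How far does each barrier lie from the reference value? For the first single point, with B3LYP-D3(BJ)/def2-SVP as the reference, B3LYP/6-31G(d)//B3LYP-D3(BJ)/def2-SVP gives a barrier, counted from the separated molecules, that is 9.9 kcal/mol higher, in electronic energy in the gas phase. For the second, with B3LYP-D3(BJ)/def2-SVP as the reference, M06-2X/6-31G(d)//B3LYP-D3(BJ)/def2-SVP gives a barrier, counted from the separated molecules, that is 1.4 kcal/mol higher, in electronic energy in the gas phase. For the third, with B3LYP-D3(BJ)/def2-SVP as the reference, M06-2X/def2-TZVP//B3LYP-D3(BJ)/def2-SVP gives a barrier, counted from the separated molecules, that is 5.0 kcal/mol higher, in electronic energy in the gas phase. For the fourth, with B3LYP-D3(BJ)/def2-SVP as the reference, PBE0-D3(BJ)/def2-TZVP//B3LYP-D3(BJ)/def2-SVP moves the barrier, counted from the separated molecules, by no more than 0.1 kcal/mol, in electronic energy in the gas phase: the two values count as about the same. For the fifth, with B3LYP-D3(BJ)/def2-SVP as the reference, ωB97X-D/6-311+G(d,p)//B3LYP-D3(BJ)/def2-SVP gives a barrier, counted from the separated molecules, that is 4.9 kcal/mol higher, in electronic energy in the gas phase.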